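In `C1COC([C:5]2=[CH:1][C@H:3]3O[C@@H:4]2[CH:6]=[CH:2]3)O1>>[CH:2]#[CH:6].C1COC([c:5]2[cH:4]o[cH:3][cH:1]2)O1`, the one substituent on the reacting atoms is a dioxolane ring, joined through its acetal carbon to C5. As drawn, from left to right, this step is a retro-Diels-Alder loss of an alkyne from a 7-oxanorbornadiene to a furan.

What does the reactant hold? Six carbons, C1 to C6, form a six-membered ring, and one oxygen atom bridges C3 and C4. These two bridgehead carbons are spanned by two alkene bridges. In one, C1 is bonded to C3, C5 is bonded to C4, and C5 and C1 share a double bond. In the other, C2 is bonded to C3, C6 is bonded to C4, and C2 and C6 share a double bond. The oxygen bridge closes two five-membered rings, one through each alkene. C1, C2, C3, C4 and C6 each bear one hydrogen, and C5 bears the acetal carbon. That carbon holds two oxygens of the five-membered dioxolane ring and one hydrogen, and none of its bonds changes.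

Which bonds break? C4-C6 and C3-C2 break: these are the two single bonds that tie the C2 and C6 bridge to the bridgeheads. Both carbon-oxygen bonds of the oxygen bridge stay in place.

What happens to the remaining bonds? C2-C6 rises to a triple bond. C4-C5 rises to a double bond, and C1-C3 does the same. C5-C1 drops to a single bond.

What comes out? The two carbons C2 and C6 leave as acetylene, `C#C`, each bearing one hydrogen. The other product is the furan `[cH:3]1[cH:1][c:5](C2OCCO2)[cH:4]o1`, whose five-membered ring runs through the oxygen, C3, C1, C5 and C4 and carries two double bonds. C5 keeps the acetal carbon, next to C4 in the ring.

In this class one molecule passes through the saddle point; level, geometries and harmonic frequencies: B3LYP-D3(BJ)/def2-SVP; an ideal gas, 298.15 K, 1 atm; barriers count from the reactant at its lowest located minimum. Added here are the changes in zero-point energy and thermal enthalpy and the entropy term, which is minus the temperature times the change in entropy. 36.6 kcal/mol in electronic energy, 33.2 kcal/mol in free energy: a correction of -3.4 kcal/mol. One molecule keeps its translation and nearly all its rotation: the entropy term alone comes to -0.9 kcal/mol. Four in five of 196 counted reactions of the class show a correction from -4.4 kcal/mol to -3.0 kcal/mol, median -3.8 kcal/mol; here it lies inside that range. Taking 3.8 kcal/mol off the electronic barrier of each of these reactions gave the one in free energy to within 0.8 kcal/mol in at least four cases in five: the margin to keep. 36.6 kcal/mol less 3.8 kcal/mol leaves 32.8 kcal/mol; computed: 33.2 kcal/mol; the gap, 0.4 kcal/mol, lies inside the margin.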